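On the left of `CCC[CH2:1][CH2:4][O:2][C:6](SC)=[S:7]>>CCC[CH:1]=[CH2:4].CS[C:6](=[O:2])[SH:7]` stands a single molecule, a straight five-carbon chain whose end carbon, C4, carries the oxygen O2, and O2 is joined in turn to C6, the central carbon of a xanthate group.

As drawn, from left to right, this step is a Chugaev elimination.

C6 carries three groups: O2, the thiocarbonyl sulfur S7 on a double bond, and a methylthio group. The methylthio group is a bystander in the bond changes and stays on C6. C4 is a methylene carbon with two hydrogens of its own, and neither of these is among the reacting atoms. Next to C4 stands C1, the second carbon of the chain and a methylene carbon too: it holds H1, one further hydrogen and a propyl group.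

Six bonds change among the six atoms C1, C4, O2, C6, S7 and H1: one forms, two break, and three change their order. On the hydrogen's side, H1-C1 breaks and H1-S7 forms. On the chain's side, C4-O2 breaks, and C1-C4 rises to a double bond. Within the xanthate group, O2-C6 rises to a double bond and C6-S7 drops to a single bond, and with that the oxygen and the sulfur on C6 trade roles. At the saddle point the reacting atoms form a ring of six atoms, in the sequence H1, C1, C4, O2, C6, S7.

One molecule gives two. The first is a pentene with a new double bond at its end: C1 now bears the propyl group and one hydrogen, and C4 is a methylene end. In the second, C6 now bears a carbonyl oxygen, a thiol sulfur holding H1, and the methylthio group.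

In this class one molecule passes through the saddle point; level, geometries and harmonic frequencies: B3LYP-D3(BJ)/def2-SVP; an ideal gas, 298.15 K, 1 atm; barriers count from the reactant at its lowest located minimum.

From electronic to Gibbs free energy a barrier adds three changes: zero-point energy, thermal enthalpy, and entropy times minus the temperature.

38.8 kcal/mol in electronic energy, 33.5 kcal/mol in free energy: a correction of -5.3 kcal/mol.

The entropy term alone comes to -0.8 kcal/mol: a single molecule keeps its translation and nearly all its rotation on the way to the saddle point.

In the 109 reactions counted for this class the median correction is -4.8 kcal/mol, four in five from -5.9 kcal/mol to -3.2 kcal/mol; here it lies inside that range.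

A margin of 1.6 kcal/mol around the electronic barrier less 4.8 kcal/mol took in at least four in five of these reactions: keep it for a further reaction.

For this reaction the median correction gives 34.0 kcal/mol, the computed barrier 33.5 kcal/mol: a gap of 0.5 kcal/mol, inside the margin.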